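`C[C@H:8]1[O:1][CH:3]=[C:7]1F`

A methyl group and one hydrogen sit on C8, a fluorine atom sits on C7, and C3 carries one hydrogen. The reaction as drawn is `C[C@H:8]1[O:1][CH:3]=[C:7]1F>>C/[CH:8]=[C:7](\F)[CH:3]=[O:1]`. The reactant is a four-membered ring with one oxygen atom and one double bond. In that ring O1 joins C3 to C8, and C3 and C7 share the double bond. The product is an open chain, and both substituents stay where they were: the methyl group on C8 and the fluorine atom on C7. Reading across the arrow, O1-C8 breaks, O1-C3 rises to a double bond, C7-C8 rises to a double bond, and C3-C7 drops to a single bond. The step drawn here, read from left to right, is a four-electron ring opening of a 2H-oxete.

Four bonds change, and only one of them is lost outright. How far has O1-C8 stretched at the saddle point, and how far have the other three bonds moved by then? Does charge gather on either end of the breaking bond?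

In the optimised reactant the ring has O1-C8 at 1.48 Å at the reactant end of the path, and the saddle point has O1-C8 at 1.97 Å at the transition state. For the electronic changes, the charges are IAO charges and the bond orders are of Wiberg's kind, in the IAO basis, at B3LYP-D3(BJ)/def2-SVP. The saddle point carries an O1-C8 bond order of 0.55 at the transition state, and O1-C8 has made 43% of its change in bond order. The other three bonds stand at an O1-C3 bond order of 1.32, a C7-C8 bond order of 1.19 and a C3-C7 bond order of 1.52. The transition state is central, and the path has a single stage. At the oxygen end of the breaking bond, the calculation has a charge of -0.38 e on O1 at the reactant end of the path, then a charge of -0.42 e on O1 at the transition state. At the carbon end, it has a charge of 0.10 e on C8 at the reactant end of the path, then a charge of 0.06 e on C8 at the transition state.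

How high is the climb to this saddle point? The level is ωB97M-V/def2-TZVP//B3LYP-D3(BJ)/def2-SVP in the gas phase and the energies are given in enthalpy, unless something else is named; a barrier is counted from the minimum at the reactant end of the path. The calculation places the saddle point at a 25.6 kcal/mol barrier in enthalpy above the minimum at the reactant end of the path at ωB97M-V/def2-TZVP//B3LYP-D3(BJ)/def2-SVP in the gas phase. What does a surrounding continuum do to that climb? Going from the gas phase to the SMD (solvation model based on density) continuum model of acetonitrile at B3LYP-D3(BJ)/def2-SVP, in electronic energy, lowers the barrier, counted from the reactant at its lowest located minimum, by 1.2 kcal/mol. Likewise, going from the gas phase to the SMD (solvation model based on density) continuum model of toluene at B3LYP-D3(BJ)/def2-SVP, in electronic energy, moves the barrier, counted from the reactant at its lowest located minimum, by 0.7 kcal/mol, which counts as about the same. Where does the open chain end up relative to the ring? The path closes with a -30.8 kcal/mol reaction energy in enthalpy between the minima at the two ends of the path at ωB97M-V/def2-TZVP//B3LYP-D3(BJ)/def2-SVP in the gas phase.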